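Look at the two drawings and the difference is easy to place. Both starting materials, `[CH:3]1=[CH:1][C@@H:7](c2ccoc2)[N:8]=[N:4][CH2:6]1` and `N#CC[C@@H:7]1[CH:1]=[CH:3][CH2:6][N:4]=[N:8]1`, are six-membered rings with a nitrogen-nitrogen double bond. The one change sits on C7, the ring carbon bonded to N8, and C7 is itself a reacting atom. In the 3-furyl member a carbon of the furan ring is attached directly to C7. In the cyanomethyl member a methylene stands between C7 and the cyano group. At the other end of the nitrogen pair, C6 is a plain methylene bonded to N4 in both members.

C7-N8 and C6-N4 both break. C7-C1 rises to a double bond, C3-C6 rises to a double bond and N4-N8 rises to a triple bond, while C1-C3 drops to a single bond. The ring opens to the diene `C=C/C=C\c1ccoc1` and `N#N`; with the other group the diene is `C=C/C=C\CC#N`.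

The forecaster reasoned that the furan ring could overlap with the orbital released on C7 as C7-N8 lengthens. It reasoned that the furan ring would also conjugate with the emerging diene. The forecaster reasoned that the methylene of the cyanomethyl group would insulate the cyano group from C7. The forecaster expected that member to behave like a plain alkyl case, perhaps slightly worse. The forecaster expected the 3-furyl member to have the lower barrier and guessed a size for the gap.

Energies are given in electronic energy at ωB97M-V/def2-TZVP//B3LYP-D3(BJ)/def2-SVP in the gas phase, unless something else is named, and a barrier is counted from the reactant at its lowest located minimum. The blind forecast that the 3-furyl member would have the lower barrier holds: the barrier in electronic energy above the reactant at its lowest located minimum at ωB97M-V/def2-TZVP//B3LYP-D3(BJ)/def2-SVP in the gas phase for the cyanomethyl member, 17.3 kcal/mol, is higher than that for the 3-furyl member, 12.9 kcal/mol. As for the size of the gap, the blind forecast of 2.5 kcal/mol for the gap by which the 3-furyl member would lie below the other, both barriers taken in electronic energy above the reactant at its lowest located minimum at ωB97M-V/def2-TZVP//B3LYP-D3(BJ)/def2-SVP in the gas phase, came out 1.9 kcal/mol too small, which counts as a hit. In the calculation, the barrier in electronic energy above the reactant at its lowest located minimum at ωB97M-V/def2-TZVP//B3LYP-D3(BJ)/def2-SVP in the gas phase of the cyanomethyl member lies 4.4 kcal/mol above that of the 3-furyl member.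

Now the transition states, one bond at a time. By bond order is meant the Wiberg bond order in the IAO basis, at B3LYP-D3(BJ)/def2-SVP. The group hangs on C7. The bond to look at next is C7-N8. In the optimised structures, C7-N8 at the transition state of the 3-furyl member, 1.94 Å, is longer than that bond at the transition state of the cyanomethyl member, 1.86 Å. At the other end of the nitrogen pair stands C6-N4. There, C6-N4 at the transition state of the cyanomethyl member, 1.85 Å, is longer than that bond at the transition state of the 3-furyl member, 1.72 Å.

Each ring also has to be read on its own. C6-N4 at the transition state of the 3-furyl member, 1.72 Å, is shorter than C7-N8, 1.94 Å. For the other ring, C7-N8 at the transition state of the cyanomethyl member, 1.86 Å, and C6-N4, 1.85 Å, are about the same, and at the transition state of the cyanomethyl member, C7-N8 and C6-N4 are about equally far along.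

How evenly do the two carbon-nitrogen bonds break? The synchronicity at the transition state of the 3-furyl member, 0.82, is smaller than that at the transition state of the cyanomethyl member, 0.99. How much of the breaking is done at this point? The mean share of their change in bond order that the two breaking bonds have made at the transition state of the 3-furyl member, 37%, and that at the transition state of the cyanomethyl member, 42%, are about the same. Where on the path does each transition state stand? The transition state of the 3-furyl member is early, and the transition state of the cyanomethyl member is central.

Where does the step end, once the nitrogen has gone? The reaction energy in electronic energy between the separate, relaxed molecules of the two sides at ωB97M-V/def2-TZVP//B3LYP-D3(BJ)/def2-SVP in the gas phase for the 3-furyl member, -39.5 kcal/mol, is lower than that for the cyanomethyl member, -36.2 kcal/mol. Read on the method used for the geometries, the barrier in electronic energy above the reactant at its lowest located minimum at B3LYP-D3(BJ)/def2-SVP in the gas phase for the cyanomethyl member, 13.9 kcal/mol, is higher than that for the 3-furyl member, 8.5 kcal/mol.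

Does the C7-N8 distance at the transition state go along with the barrier in this pair? In this pair the lower barrier in electronic energy above the reactant at its lowest located minimum at ωB97M-V/def2-TZVP//B3LYP-D3(BJ)/def2-SVP in the gas phase goes with the longer C7-N8 distance at the transition state.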